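In the reaction as drawn, `C/[CH:10]=[CH:6]/Br.N#Cc1cccc([C:9](=[O:5])[O:7][OH:3])c1>>C[C@@H:10]1[C@@H:6](Br)[O:3]1.N#Cc1cccc([C:9]([OH:5])=[O:7])c1`, the alkene carries a bromine on C6 and a methyl group on C10, and each of these two carbons bears one hydrogen. The peracid has its outer oxygen O3 bonded to H3 and to O7; O7 sits on the carbonyl carbon C9, which also carries O5 and stands on a benzene ring with a cyano group.

The step drawn here, read from left to right, is an epoxidation of an alkene by a peracid (the Prilezhaev reaction).

Reading across the drawing, C10-O3 and C6-O3 form, O3-O7 and O3-H3 break, and H3-O5 forms, so C10, C6 and O3 close a ring and the peracid leaves as the acid.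

The forecaster reasoned that the cyano group would make O3 more electrophilic and the departing fragment a better leaving group. It reasoned that the bromine should make the double bond a poorer nucleophile and that the methyl group would partly compensate. The forecaster expected a barrier above that of a plain disubstituted alkene with a peracid. It reasoned that a weak oxygen-oxygen bond and a carbon-carbon pi bond would be traded for two strong carbon-oxygen bonds. It expected the epoxide ring and the bromine to take back part of that gain, and it concluded that the step should remain exothermic.

How high the saddle point lies is a question for the calculation. The setting, unless another is named: electronic energy, ωB97M-V/def2-TZVP//B3LYP-D3(BJ)/def2-SVP, the gas phase, with a barrier measured from the separated molecules. The calculation gives a barrier of 23.6 kcal/mol at ωB97M-V/def2-TZVP//B3LYP-D3(BJ)/def2-SVP in the gas phase, in electronic energy, above the separated molecules. Concerning that height, the blind forecast of 19.0 kcal/mol for the barrier in electronic energy above the separated molecules at ωB97M-V/def2-TZVP//B3LYP-D3(BJ)/def2-SVP in the gas phase proved 4.6 kcal/mol too low.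

The two partners also meet in a complex at the reactant end of the path, and that minimum is a second starting point. The same saddle point carries a barrier of 27.5 kcal/mol at ωB97M-V/def2-TZVP//B3LYP-D3(BJ)/def2-SVP in the gas phase, in electronic energy, above the complex of the two partners. The two starting points can also be compared at the level of the geometries. Counted from the complex of the two partners the barrier in electronic energy at B3LYP-D3(BJ)/def2-SVP in the gas phase is 5.8 kcal/mol higher than counted from the separated molecules. The depth of the complex is no sharp number here: in a double-zeta basis close partners borrow each other's basis functions, and that lowers both the complex and the transition state by a few kcal/mol against the separated molecules.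

The next question is the level of theory. With the saddle point and the minima on both sides kept as optimised at B3LYP-D3(BJ)/def2-SVP, the barrier in electronic energy above the separated molecules in the gas phase comes to 12.2 kcal/mol at B3LYP-D3(BJ)/def2-SVP, 11.0 kcal/mol at B3LYP-D3(BJ)/6-31G(d), 13.6 kcal/mol at B3LYP-D3(BJ)/def2-TZVP, 27.7 kcal/mol at M06-2X/def2-TZVP and 23.6 kcal/mol at ωB97M-V/def2-TZVP. With the functional kept, from B3LYP-D3(BJ)/def2-SVP to B3LYP-D3(BJ)/6-31G(d)//B3LYP-D3(BJ)/def2-SVP the barrier, counted from the separated molecules, falls by 1.2 kcal/mol; both barriers are in electronic energy in the gas phase. Again with the functional kept, from B3LYP-D3(BJ)/def2-SVP to B3LYP-D3(BJ)/def2-TZVP//B3LYP-D3(BJ)/def2-SVP the barrier, counted from the separated molecules, rises by 1.4 kcal/mol; both barriers are in electronic energy in the gas phase. With the functional changed as well, from B3LYP-D3(BJ)/def2-SVP to M06-2X/def2-TZVP//B3LYP-D3(BJ)/def2-SVP the barrier, counted from the separated molecules, rises by 15.5 kcal/mol; both barriers are in electronic energy in the gas phase.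

The step leads to the epoxide and the acid. The path ends with a -58.9 kcal/mol reaction energy at ωB97M-V/def2-TZVP//B3LYP-D3(BJ)/def2-SVP in the gas phase, in electronic energy, between the minima at the two ends of the path. The geometry's own level gives a -59.7 kcal/mol reaction energy at B3LYP-D3(BJ)/def2-SVP in the gas phase, in electronic energy, between the minima at the two ends of the path. The separate molecules show a -52.8 kcal/mol reaction energy at ωB97M-V/def2-TZVP//B3LYP-D3(BJ)/def2-SVP in the gas phase, in electronic energy, between the separate, relaxed molecules of the two sides. The blind forecast of -52.0 kcal/mol for the reaction energy in electronic energy between the separate, relaxed molecules of the two sides at ωB97M-V/def2-TZVP//B3LYP-D3(BJ)/def2-SVP in the gas phase proved 0.8 kcal/mol too high, which counts as a hit.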